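Which groups sit on the reacting atoms? In `Fc1cccc([C:4]#[N+:5][O-:8])c1.N#C[C:1]#[C:6]C#N>>N#C[c:1]1[c:4](-c2cccc(F)c2)[n:5][o:8][c:6]1C#N`, C4 carries a phenyl ring with a fluorine at the meta position, and it is triple-bonded to N5, which bears O8. C1 and C6 are the two ends of a triple bond, and each carries a cyano group.

What has to change? Two bonds form, C4-C1 and O8-C6. The product holds a ring of five atoms. As drawn, from left to right, this step is a 1,3-dipolar cycloaddition of a nitrile oxide to an alkyne.

How high should the climb be? The forecaster reasoned that the two cyano groups would sharply lower the empty level of the alkyne. It thought that the filled level of the dipole would pair strongly with that empty level. That pairing should pull the barrier below that of an unactivated alkyne. Bending the two linear partners should cost something, but the forecaster judged that an early, polarized transition state would keep this cost in check.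

And how much energy should the step release? The forecaster reasoned that two pi bonds would be traded for two sigma bonds and a new ring. It expected a strongly downhill step, trimmed slightly by the conjugation lost at the cyano groups and the aryl ring.

What does the calculation say about the climb? Here the level is ωB97M-V/def2-TZVP//B3LYP-D3(BJ)/def2-SVP in the gas phase, energies are told in electronic energy and a barrier is measured from the separated molecules, save where something else is named. The calculation finds a barrier of 10.5 kcal/mol in electronic energy above the separated molecules at ωB97M-V/def2-TZVP//B3LYP-D3(BJ)/def2-SVP in the gas phase. The blind forecast of 8.0 kcal/mol for the barrier in electronic energy above the separated molecules at ωB97M-V/def2-TZVP//B3LYP-D3(BJ)/def2-SVP in the gas phase lies 2.5 kcal/mol under the calculated value.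

Does the starting point matter? The two partners can also meet in a complex, the minimum at the reactant end of the path. That start yields a barrier of 15.0 kcal/mol in electronic energy above the complex of the two partners at ωB97M-V/def2-TZVP//B3LYP-D3(BJ)/def2-SVP in the gas phase. The gap between the two zeros can also be read at the level of the geometries. Counted from the complex of the two partners the barrier in electronic energy at B3LYP-D3(BJ)/def2-SVP in the gas phase is 6.2 kcal/mol higher than counted from the separated molecules. One caution: in a basis of this size each partner borrows the other's basis functions once the two are close, which lowers the complex and the transition state by a few kcal/mol against the separated molecules (basis-set superposition).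

What happens when the method changes? The geometries stay fixed, and only the energies are taken anew. On the geometries optimised at B3LYP-D3(BJ)/def2-SVP, the saddle point's and those of the minima on both sides, the barrier in electronic energy above the separated molecules in the gas phase comes to 8.4 kcal/mol at B3LYP-D3(BJ)/def2-SVP, 13.6 kcal/mol at B3LYP/6-31G(d), 6.3 kcal/mol at B3LYP-D3(BJ)/6-31G(d), 12.7 kcal/mol at M06-2X/6-311+G(d,p) and 10.5 kcal/mol at ωB97M-V/def2-TZVP. Taken one at a time, going from B3LYP-D3(BJ)/def2-SVP to B3LYP/6-31G(d)//B3LYP-D3(BJ)/def2-SVP, in electronic energy in the gas phase, raises the barrier, counted from the separated molecules, by 5.2 kcal/mol. In the same comparison, going from B3LYP-D3(BJ)/def2-SVP to B3LYP-D3(BJ)/6-31G(d)//B3LYP-D3(BJ)/def2-SVP, in electronic energy in the gas phase, lowers the barrier, counted from the separated molecules, by 2.1 kcal/mol. The third comparison is this one: going from B3LYP-D3(BJ)/def2-SVP to M06-2X/6-311+G(d,p)//B3LYP-D3(BJ)/def2-SVP, in electronic energy in the gas phase, raises the barrier, counted from the separated molecules, by 4.3 kcal/mol.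

What does a continuum around the molecules do? For one polar medium, the barrier, counted from the separated molecules, moves by 0.3 kcal/mol on the way from the gas phase into a conductor-like polarizable continuum model of acetonitrile, at B3LYP-D3(BJ)/def2-SVP, in electronic energy: the two values count as about the same. With a second model, the barrier, counted from the separated molecules, moves by 0.3 kcal/mol on the way from the gas phase into the SMD (solvation model based on density) continuum model of acetonitrile, at B3LYP-D3(BJ)/def2-SVP, in electronic energy: the two values count as about the same. For the other solvent, the barrier, counted from the separated molecules, moves by 0.1 kcal/mol on the way from the gas phase into a conductor-like polarizable continuum model of toluene, at B3LYP-D3(BJ)/def2-SVP, in electronic energy: the two values count as about the same. With its second model, the barrier, counted from the separated molecules, rises by 1.3 kcal/mol on the way from the gas phase into the SMD (solvation model based on density) continuum model of toluene, at B3LYP-D3(BJ)/def2-SVP, in electronic energy.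

Where does the step lead? The path shows a reaction energy that comes to -78.1 kcal/mol in electronic energy between the minima at the two ends of the path at ωB97M-V/def2-TZVP//B3LYP-D3(BJ)/def2-SVP in the gas phase. The two ends show a reaction energy that comes to -67.8 kcal/mol in electronic energy between the minima at the two ends of the path at B3LYP-D3(BJ)/def2-SVP in the gas phase. The two sides show a reaction energy that comes to -82.5 kcal/mol in electronic energy between the separate, relaxed molecules of the two sides at ωB97M-V/def2-TZVP//B3LYP-D3(BJ)/def2-SVP in the gas phase. The blind forecast of -72.0 kcal/mol for the reaction energy in electronic energy between the separate, relaxed molecules of the two sides at ωB97M-V/def2-TZVP//B3LYP-D3(BJ)/def2-SVP in the gas phase lies 10.5 kcal/mol over the calculated value.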